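`C[N+:6]([CH-:2][C:4](Cl)=[CH2:1])=[CH2:3]>>C[N:6]1[CH:2]=[C:4](Cl)[CH2:1][CH2:3]1`

`CC(C)(C)[C:4](=[CH2:1])[CH-:2][N+:6](C)=[CH2:3]>>CC(C)(C)[C:4]1=[CH:2][N:6](C)[CH2:3][CH2:1]1`

As drawn, from left to right, either reaction is a 1,5-electrocyclisation of a C-vinyl azomethine ylide.

One thing differs between the two structures: the group on C4, a chlorine atom in the chloro member and a tert-butyl group in the tert-butyl member. Everything else in the two reactants is the same. Each is an open chain of five heavy atoms in the order C1, C4, C2, N6, C3, with a methyl group on N6. N6 carries the formal positive charge and C2 the formal negative one, and C1 and C3 are the two methylene ends of the chain. In both members C3-C1 forms, the one new bond, and it closes the chain into a ring. No bond breaks as drawn. C2-C4 rises to a double bond, while C4-C1 and N6-C3 each drop to a single bond. The changed group sits on C4, an atom that gets no new neighbour and stands directly next to C1, one end of the new bond. Each product is a neutral five-membered ring running N6, C2, C4, C1, C3.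

The barriers are told at B3LYP-D3(BJ)/def2-SVP, in the gas phase, all of them; gaps of 1.0 kcal/mol or less are left uncalled; the geometries come from B3LYP-D3(BJ)/def2-SVP for both kinds of energy, the harmonic frequencies from the same level; a barrier means, for both members, the height above the reactant at its lowest located minimum; 298.15 K and 1 atm, ideal gas, are the conditions of the free energies.

The chloro member comes to a barrier of 10.6 kcal/mol in electronic energy, the tert-butyl member to one of 9.9 kcal/mol; at 0.7 kcal/mol apart the two are too close to call.

In free energy, the chloro member has a barrier of 11.0 kcal/mol and the tert-butyl member one of 9.9 kcal/mol; the gap is 1.1 kcal/mol, and the lower barrier is the tert-butyl member's.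

The change from electronic energy to free energy moves the chloro member's barrier by +0.4 kcal/mol and the tert-butyl member's by 0.0 kcal/mol; the gap, the tert-butyl member's barrier less the chloro member's, goes from -0.7 kcal/mol to -1.1 kcal/mol: a move of 0.4 kcal/mol.

Among 123 counted pairs that 79 reactions of the class form, a single barrier moves by a median of 0.3 kcal/mol, the gap of a pair by a median of 0.3 kcal/mol, signs left aside; eight of ten gaps keep within 0.6 kcal/mol; where the gap is called in electronic energy, in 61 pairs, the order holds in free energy in 58, turns in none and is too close to call in 3; the count holds this pair too.

Should a further pair of this class come up, the gap in free energy is usually found within 0.6 kcal/mol of the gap in electronic energy; against a gap's 0.3 kcal/mol, a barrier's own median move is 0.3 kcal/mol: no more; these numbers leave aside how near the harmonic treatment comes to the truth.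

For this pair the gap's move is 0.4 kcal/mol: within the 0.6 kcal/mol of eight in ten; and an order that cannot be called in electronic energy is called in free energy: the lower barrier is the tert-butyl member's.

How often such an estimate holds was counted on some computed cases of the class; for further cases it may hold less often.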